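Which bonds change in the step `CC(=O)[C:9]#[N+:4][O-:2].CN(C)C(=O)[C:1]#[CH:8]>>CC(=O)[c:9]1[n:4][o:2][cH:8][c:1]1C(=O)N(C)C`, and how high is its barrier? As drawn, from left to right, this step is a 1,3-dipolar cycloaddition of a nitrile oxide to an alkyne. The bonds that have to be made are C9-C1 and O2-C8. As drawn, no bond breaks. C9-N4 drops to a double bond, and C1-C8 drops to a double bond. The nitrile oxide holds a chain of three reacting atoms: C9, N4 and O2. C9 is joined to N4 by a triple bond, N4 carries the positive formal charge, and O2 carries the negative formal charge and is bonded to N4 alone. Outside this chain, C9 bears an acetyl group, joined through its carbonyl carbon. The alkyne has its triple bond between C1 and C8. C1 bears a dimethylamide group, joined through the amide carbonyl carbon, and C8 bears a single hydrogen. The two ends of the chain meet the two ends of the alkyne: C9 pairs with C1, the carbon with the dimethylamide group, and O2 pairs with C8, the carbon with the hydrogen. N4 takes no new partner and stands between C9 and O2 on both sides of the equation. At the saddle point the reacting atoms C9, N4, O2, C8 and C1 form a ring of five atoms. The product carries a new five-membered ring of three carbons, one nitrogen and one oxygen, with no formal charges left. In it the acetyl group on C9 and the dimethylamide group on C1 stand on neighbouring ring carbons, and C8, still bearing its hydrogen, is now bonded to O2. On geometries from B3LYP-D3(BJ)/def2-SVP throughout: electronic energies in the gas phase, with barriers from the separated molecules. At B3LYP-D3(BJ)/def2-SVP this step's barrier is 5.3 kcal/mol, at B3LYP-D3(BJ)/def2-TZVP 8.0 kcal/mol: a move by +2.7 kcal/mol. The class's own record, 107 steps computed alike: a median move of +2.8 kcal/mol, eight of ten from +2.2 kcal/mol to +3.7 kcal/mol: this step lies inside that span. The barrier at B3LYP-D3(BJ)/def2-SVP with the class's median added came within 0.9 kcal/mol of the barrier at B3LYP-D3(BJ)/def2-TZVP in eight of ten or more of these steps: allow for as much on a next step of the class. Held against this step: the sum, 8.1 kcal/mol, lies 0.1 kcal/mol from the barrier at B3LYP-D3(BJ)/def2-TZVP, 8.0 kcal/mol: inside the allowance.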